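Read from `CC(=O)[C:7]#[N+:3][S-:9].c1coc([CH:6]=[O:8])n1>>CC(=O)[C:7]1=[N:3][S:9][O:8][C@@H:6]1c1ncco1`, the bonds to be made are C7-C6, between two carbons, and S9-O8, between sulfur and the carbonyl oxygen.

As drawn, from left to right, this step is a 1,3-dipolar cycloaddition of a nitrile sulfide to a carbonyl group. This way round is one of two ways in which these two partners could add; calculation alone does not settle which way such partners take in an experiment.

On the left, `CC(=O)[C:7]#[N+:3][S-:9]` is the nitrile sulfide: C7 carries an acetyl group and is triple-bonded to N3, which bears the formal positive charge, and S9, bonded to N3 alone, bears the formal negative charge. Its partner `[O:8]=[CH:6]c1ncco1` is an aldehyde: C6 bears one hydrogen, is double-bonded to O8, and is attached to the ring carbon lying between the oxygen and the nitrogen of an oxazole. On the right, `CC(=O)[C:7]1=[N:3][S:9][O:8][C@@H:6]1c1ncco1` is a single molecule with a five-membered ring of C7, N3, S9, O8 and C6, and it carries no formal charges. C7-N3, drawn triple on the left, is drawn double on the right, and C6-O8 drops to a single bond; neither pair of atoms comes apart. C6 is a stereocentre in the product, drawn as one configuration, with hydrogen, the oxazole ring, O8 and C7 as its four substituents.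

The energies are electronic, in the gas phase; by reaction energy is meant the difference between the separate, relaxed molecules of the two sides; the geometries come from B3LYP-D3(BJ)/def2-SVP and stay the same at both levels. At B3LYP-D3(BJ)/def2-SVP this step's reaction energy is -20.1 kcal/mol; at ωB97M-V/def2-TZVP it is -33.3 kcal/mol, a shift of -13.2 kcal/mol. Among the 63 steps counted for this class, the shift has a median of -8.3 kcal/mol, eight of ten from -10.0 kcal/mol to -6.9 kcal/mol; this step, not one of those counted, lies under that span. On a further step of the class, the reaction energy at ωB97M-V/def2-TZVP is estimated as the one at B3LYP-D3(BJ)/def2-SVP less 8.3 kcal/mol, allowing 1.7 kcal/mol, as far as that span reaches from the median; that margin is on the change of level alone. This step by the rule: -20.1 kcal/mol less 8.3 kcal/mol comes to -28.4 kcal/mol, against -33.3 kcal/mol at ωB97M-V/def2-TZVP; 4.9 kcal/mol apart, outside the margin.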